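How far along its path does the saddle point of this step lie, and does the step go with the others of its class?

Let us begin with the drawing, `C[C:7]#[N+:4][CH-:5][C:8](C(F)(F)F)=[CH2:3]>>C[C:7]1=[N:4][CH:5]=[C:8](C(F)(F)F)[CH2:3]1`, and read off what each reacting atom carries. C7, the carbon of the carbon-nitrogen triple bond, carries a methyl group. Its neighbour N4 bears a formal positive charge and is bonded to C7 and C5, with no further group on it. C5 bears a formal negative charge and one hydrogen. Its other neighbour is C8, which carries the trifluoromethyl group and is doubly bonded to C3. C3 is a methylene end with two hydrogens. The reacting atoms of the reactant make an open chain of five: C7, N4, C5, C8 and C3. The methyl group stands on one end of that chain, and the trifluoromethyl group stands on the atom next to the other end.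

The step drawn here, read from left to right, is a 1,5-electrocyclisation of a C-vinyl nitrile ylide.

Now take the bonds one at a time. C7-C3 forms, joining the two ends of the chain. It is the one new bond of the step, and none breaks outright. This new bond links a carbon bearing a methyl group to a carbon bearing two hydrogens, and the carbon with the trifluoromethyl group is directly bonded to C3. C7-N4, a triple bond in the reactant, drops to a double bond. C8-C3 drops to a single bond. C5-C8, a single bond in the reactant, rises to a double bond. C5-N4 is drawn as a single bond on both sides of the arrow.

The product is a five-membered ring of four carbons and one nitrogen. It has no formal charges. Round the ring, the atoms stand in the sequence C7, N4, C5, C8, C3. The methyl group stays on C7, which is now doubly bonded to N4. C5 keeps its hydrogen and the trifluoromethyl group stays on C8. C3 keeps both its hydrogens and now stands between C7 and C8.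

A bond's progress is the share made of its change in Wiberg bond order from end to end of the path; the energies, electronic, in the gas phase, at B3LYP-D3(BJ)/def2-SVP, count from the minimum at the reactant end of the path. The barrier comes to 13.3 kcal/mol, the reaction energy to -42.8 kcal/mol. The saddle point in numbers: C7-C3 2.44 Å (bond order 0.33). There the forming bond has come 25% of its way; in its class, 66 steps computed alike, the median is 25% and eight of ten lie between 24% and 25%: this step lies at the upper edge of that span, within a point of its end. These steps split at their median reaction energy, -42.9 kcal/mol: the more downhill half has its saddle points at a median of 24%, the other half at 25%: within a point of each other: in this class the two halves do not part; this step is of the less downhill half. Three classes, computed alike and ordered by their median reaction energies, each with that median and, behind it, the median of how far the bonds have come at its saddle points: this step's class, 66 steps: -42.9 kcal/mol, 25%; an uncatalysed four-centre hydrosilylation of carbon dioxide, 39 steps: -12.1 kcal/mol, 49%; a retro-Diels-Alder loss of carbon dioxide from the bicyclic adduct of a 2-pyrone and an alkene, 59 steps: -8.5 kcal/mol, 54%. In this step's class the bonds have come within one point of the class's median in eight of ten or more of the steps: so much to allow for on a next step of the class. With the geometries unchanged, a better level, ωB97M-V/def2-TZVP, gives this step a reaction energy of -51.9 kcal/mol. At ωB97M-V/def2-TZVP the median reaction energy for this step's class would be about -51 kcal/mol in place of -42.9 kcal/mol.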